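In `C[N+:2](C)([C@@H:7](c1ccncc1)[CH:8]=[CH2:3])[O-:5]>>C[N:2](C)[O:5][CH2:3]/[CH:8]=[CH:7]\c1ccncc1`, the bond C3-O5 has to be made and the bond C7-N2 has to be broken. The reactant carries a formal positive charge on N2 and a formal negative charge on O5. N2 also bears two methyl groups and C7, and C7 bears the pyridine ring and C8, the inner carbon of a vinyl group whose methylene end is C3. In the product, both formal charges are gone, and O5 is bonded to N2 and to C3. C3-C8 drops to a single bond and C8-C7 rises to a double bond, which leaves the pyridine ring on an alkene carbon. As drawn, from left to right, this step is a [2,3]-Meisenheimer rearrangement of an allylic amine oxide.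

The saddle point between these two structures and the minima on both sides were optimised at B3LYP-D3(BJ)/def2-SVP in the gas phase; every other level below is a single point on those optimised structures. How high does the saddle point lie, and what is the energy of the step as a whole? How far do these two numbers differ from level to level? The level is B3LYP-D3(BJ)/def2-SVP in the gas phase, the energies are given in electronic energy and a barrier is counted from the reactant at its lowest located minimum, unless something else is named. For the climb to the saddle point, the calculation gives a barrier of 10.5 kcal/mol at B3LYP-D3(BJ)/def2-SVP in the gas phase, in electronic energy, above the reactant at its lowest located minimum. The step as a whole comes to a -18.2 kcal/mol reaction energy at B3LYP-D3(BJ)/def2-SVP in the gas phase, in electronic energy, between the reactant and the product, each at its lowest located minimum. These two values are the reference for each shift below.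

What happens with a different basis set and the functional kept? The next level, B3LYP-D3(BJ)/6-31G(d), yields a barrier of 12.1 kcal/mol at B3LYP-D3(BJ)/6-31G(d)//B3LYP-D3(BJ)/def2-SVP in the gas phase, in electronic energy, above the reactant at its lowest located minimum. Set against B3LYP-D3(BJ)/def2-SVP, B3LYP-D3(BJ)/6-31G(d)//B3LYP-D3(BJ)/def2-SVP raises the barrier, counted from the reactant at its lowest located minimum, by 1.6 kcal/mol; both barriers are in electronic energy in the gas phase. For the step as a whole, the single points yield a -17.3 kcal/mol reaction energy at B3LYP-D3(BJ)/6-31G(d)//B3LYP-D3(BJ)/def2-SVP in the gas phase, in electronic energy, between the reactant and the product, each at its lowest located minimum.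

And with a second functional, taken in two basis sets? The first of these single points gives a barrier of 13.7 kcal/mol at PBE0-D3(BJ)/def2-SVP//B3LYP-D3(BJ)/def2-SVP in the gas phase, in electronic energy, above the reactant at its lowest located minimum. Set against B3LYP-D3(BJ)/def2-SVP, PBE0-D3(BJ)/def2-SVP//B3LYP-D3(BJ)/def2-SVP raises the barrier, counted from the reactant at its lowest located minimum, by 3.2 kcal/mol; both barriers are in electronic energy in the gas phase. The step as a whole comes to a -17.8 kcal/mol reaction energy at PBE0-D3(BJ)/def2-SVP//B3LYP-D3(BJ)/def2-SVP in the gas phase, in electronic energy, between the reactant and the product, each at its lowest located minimum. The second basis set gives a barrier of 15.3 kcal/mol at PBE0-D3(BJ)/def2-TZVP//B3LYP-D3(BJ)/def2-SVP in the gas phase, in electronic energy, above the reactant at its lowest located minimum. Set against B3LYP-D3(BJ)/def2-SVP, PBE0-D3(BJ)/def2-TZVP//B3LYP-D3(BJ)/def2-SVP raises the barrier, counted from the reactant at its lowest located minimum, by 4.8 kcal/mol; both barriers are in electronic energy in the gas phase. For the step as a whole, the calculation has a -14.5 kcal/mol reaction energy at PBE0-D3(BJ)/def2-TZVP//B3LYP-D3(BJ)/def2-SVP in the gas phase, in electronic energy, between the reactant and the product, each at its lowest located minimum.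

The final level changes functional and basis set at once. Its single points yield a barrier of 19.4 kcal/mol at ωB97X-D/6-311+G(d,p)//B3LYP-D3(BJ)/def2-SVP in the gas phase, in electronic energy, above the reactant at its lowest located minimum. The step as a whole stands at a -13.8 kcal/mol reaction energy at ωB97X-D/6-311+G(d,p)//B3LYP-D3(BJ)/def2-SVP in the gas phase, in electronic energy, between the reactant and the product, each at its lowest located minimum. Set against B3LYP-D3(BJ)/def2-SVP, ωB97X-D/6-311+G(d,p)//B3LYP-D3(BJ)/def2-SVP raises the barrier, counted from the reactant at its lowest located minimum, by 8.9 kcal/mol; both barriers are in electronic energy in the gas phase.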